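Start with the bonds: which ones have to be made and broken in `CC(=O)OC[S@@:6]([CH2:5][C:4](C)=[CH2:2])=[N:1]C(C)=O>>CC(=O)OC[S:6][N:1](C(C)=O)[CH2:2][C:4](C)=[CH2:5]`? As drawn, from left to right, this step is a [2,3] rearrangement of an allyl sulfilimine to an N-allyl sulfenamide. You make C2-N1 and you break C5-S6. What does the reactant carry at its reacting atoms? S6 is a stereocentre as drawn and bears three groups: an acetoxymethyl group, the allyl chain through C5, and N1 through a double bond. N1 carries an acetyl group. The chain runs from C5, a methylene, to C4, which bears a methyl group, and on to C2, the terminal methylene, with C2-C4 as its double bond. Where does that double bond go? C2-C4 drops to a single bond and C4-C5 rises to a double bond. The sulfur-nitrogen link is drawn double on the left and single on the right. What is new in the product? N1 now bears three groups: the acetyl group, S6, and C2 as a methylene. S6 has two neighbours, N1 and the acetoxymethyl carbon, and C5 is now the terminal methylene. The geometries come from B3LYP-D3(BJ)/def2-SVP; the barriers, electronic energies in the gas phase, count from the reactant at its lowest located minimum. From B3LYP-D3(BJ)/def2-SVP to ωB97M-V/def2-TZVP this step's barrier goes from 14.7 kcal/mol to 24.0 kcal/mol: by +9.3 kcal/mol. The moves of 70 steps computed alike in its class have the median +10.6 kcal/mol; between +9.0 kcal/mol and +12.0 kcal/mol fall eight of ten moves: this step lies inside that span. For a next step computed alike, put the ωB97M-V/def2-TZVP barrier at the B3LYP-D3(BJ)/def2-SVP barrier plus the class's median, allowance 1.6 kcal/mol: of the steps counted, eight of ten or more bear that out. The bare distance between this step's two barriers is 9.3 kcal/mol; the sum with the median, 25.3 kcal/mol, is 1.3 kcal/mol off, within the allowance. The 70 steps counted include this step.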